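For the step `C[N-:1][N+:3]#[C:8]c1ccc([N+](=O)[O-])cc1.CS[C:7]#[CH:4]>>CS[c:7]1[c:8](-c2ccc([N+](=O)[O-])cc2)[n:3][n:1](C)[cH:4]1`, which bonds change between which atoms, how high is its barrier, and what allowance does a next step of its class need? C8 of `C[N-:1][N+:3]#[C:8]c1ccc([N+](=O)[O-])cc1` carries a para-nitrophenyl group, and N1 of the same molecule carries a methyl group and the formal negative charge. Between them stands N3, with the formal positive charge, joined to N1 by a single bond and to C8 by a triple bond. In `[CH:4]#[C:7]SC` the triple bond runs from C7 to C4: C7 carries a methylsulfanyl group through its sulfur atom, and C4 is a terminal carbon carrying one hydrogen. As drawn, from left to right, this step is a 1,3-dipolar cycloaddition of a nitrile imine to an alkyne.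

Two bonds form between the two molecules: C8-C7 and N1-C4. The terminal carbon C4 is thereby joined to the methylated nitrogen N1, and C7 is joined to the carbon C8 that carries the aryl group. The triple bonds C8-N3 and C7-C4 of the two reactants are both drawn in the product as bonds of the new ring. The formal charges on N1 and N3 are gone from the drawing. The product `CS[c:7]1[cH:4][n:1](C)[n:3][c:8]1-c1ccc([N+](=O)[O-])cc1` is a pyrazole with a new five-membered ring, in which N1 bears the methyl group, C4 its hydrogen, C7 the methylsulfanyl group and C8 the para-nitrophenyl group.

Barriers from the complex of the two partners, in electronic energy, in the gas phase, on geometries optimised at B3LYP-D3(BJ)/def2-SVP. This step's barrier reads 11.0 kcal/mol at B3LYP-D3(BJ)/def2-SVP and 11.4 kcal/mol at ωB97M-V/def2-TZVP, a move by +0.4 kcal/mol. In its class the 121 steps computed alike have a median move of +1.7 kcal/mol; eight of ten are found in the span from +0.7 kcal/mol to +2.5 kcal/mol: this step lies under the lower end of that span. The class's median added to the barrier at B3LYP-D3(BJ)/def2-SVP estimates the barrier at ωB97M-V/def2-TZVP for a next step computed alike, 1.0 kcal/mol being the allowance: for eight of ten or more of the counted steps the allowance was enough. If nothing is added, this step's barrier at B3LYP-D3(BJ)/def2-SVP is 0.4 kcal/mol off the one at ωB97M-V/def2-TZVP; adding the median gives 12.7 kcal/mol and leaves 1.3 kcal/mol: outside the allowance; on this step the median added makes the miss larger, not smaller. This step is one of the 121 steps counted.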